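`O=[c:4]1[o:6][c:1](-c2ccncc2)[n:9][s:8]1>>O=[C:4]=[O:6].c1cc([C:1]#[N+:9][S-:8])ccn1`

`O=[c:4]1[o:6][c:1](-c2ccccc2Cl)[n:9][s:8]1>>O=[C:4]=[O:6].Clc1ccccc1[C:1]#[N+:9][S-:8]`

One class holds both reactions shown: taken from left to right as drawn, either one is a loss of carbon dioxide from a 1,3,4-oxathiazol-2-one to a nitrile sulfide.

Both reactions have one five-membered ring on the left-hand side, closed through C4, O6, C1, N9 and S8 in that sequence, with an exocyclic carbonyl oxygen on C4. On the right-hand side of each stand two molecules: carbon dioxide, built from C4, O6 and that carbonyl oxygen, and a nitrile sulfide, an open chain of C1, N9 and S8 with a formal positive charge on N9 and a formal negative charge on S8. Two ring bonds are gone on the right-hand side, C1-O6 and S8-C4, and the ring is gone with them. No pair of atoms is bonded on the right-hand side that is unbonded on the left-hand side. C4-O6 is drawn as a double bond in carbon dioxide, and C1-N9 as a triple bond in the nitrile sulfide. The one group that is changed stands on C1, an atom whose bonds change, and is bonded to C1 on both sides. In the 4-pyridyl member it is a pyridine ring, joined to C1 through the ring carbon opposite the ring nitrogen. In the 2-chlorophenyl member it is a benzene ring joined to C1, with a chlorine on the ring carbon next to the point of attachment.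

One definition serves both members: right-hand side less left-hand side, taken between the separate, relaxed molecules of the two sides; the four numbers rest on the structures optimised at B3LYP-D3(BJ)/def2-SVP, on which the harmonic frequencies are computed at the same level; neither the level nor the medium changes: each number is a reaction energy at B3LYP-D3(BJ)/def2-SVP in the gas phase; which member has the lower, that is the more negative, reaction energy is said only for differences above 1.0 kcal/mol; in the zero-point-corrected energy each molecule's electronic energy is raised by the zero-point energy of its harmonic vibrations.

The reaction energies in electronic energy are 14.6 kcal/mol (the 4-pyridyl member) and 10.4 kcal/mol (the 2-chlorophenyl member): the 2-chlorophenyl member is lower in reaction energy by 4.2 kcal/mol.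

In the zero-point-corrected energy the 4-pyridyl member shows a reaction energy of 12.1 kcal/mol, the 2-chlorophenyl member one of 8.0 kcal/mol; the two differ by 4.1 kcal/mol, with the 2-chlorophenyl member the lower.

Run the 2-chlorophenyl member's reaction forwards and the 4-pyridyl member's backwards, on paper: the energy of that exchange is the 2-chlorophenyl member's reaction energy less the 4-pyridyl member's.

Between electronic energy and the zero-point-corrected energy the shifts in reaction energy are -2.5 kcal/mol for the 4-pyridyl member, -2.4 kcal/mol for the 2-chlorophenyl member; the difference was -4.2 kcal/mol and becomes -4.1 kcal/mol: a change of 0.1 kcal/mol.

In this class, where 189 pairs of 157 reactions are counted, 0.1 kcal/mol is the median size of a difference's change, 2.5 kcal/mol that of a reaction energy's shift; in eight pairs out of ten the change is 0.1 kcal/mol or less; 50 pairs can be ranked in electronic energy, and in the zero-point-corrected energy the ranking is unchanged in 48, reversed in none and lost, as too close, in 2; this pair is part of that count.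

If a further pair from the class is to be judged, carry the difference in electronic energy over unchanged; eight times out of ten the difference in the zero-point-corrected energy lies within 0.1 kcal/mol of that; of the 50 ranked pairs the ranking survives in 48; one reaction energy alone shifts by 2.5 kcal/mol in the median, at least double the 0.1 kcal/mol of a difference; the counts compare one setting with the other and give no verdict on the harmonic treatment.

The rule, applied to this pair, misses by 0.1 kcal/mol, within the 0.1 kcal/mol allowed; in electronic energy as in the zero-point-corrected energy, the lower reaction energy belongs to the 2-chlorophenyl member.

How often such an estimate holds was counted on some computed cases of the class; for further cases it may hold less often.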